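On the left of `C[C:4](=O)[O:8]/[CH:6]=[C:3](/C(F)(F)F)[C:9](C)=[O:1]>>C[C:4](=O)[O:1]/[C:9](C)=[C:3](/C(F)(F)F)[CH:6]=[O:8]`, C4 is an ester carbon: it bears a methyl group and a carbonyl oxygen and is bound to O8. O8 stands on C6, a carbon with one hydrogen that is double-bonded to C3. C3 carries the trifluoromethyl group and is also bound to C9. C9 carries a methyl group and the ketone oxygen O1, so O1 and O8 stand at the two ends of the chain C6, C3, C9. On the right, C4 sits on O1, and C6 carries O8 as a carbonyl oxygen. O1-C4 forms and O8-C4 breaks. C9-C3 rises to a double bond, C6-O8 rises to a double bond, O1-C9 drops to a single bond and C3-C6 drops to a single bond. As drawn, from left to right, this step is a 1,5-shift of an acyl group between the two oxygens of an enol ester of a 1,3-dicarbonyl compound.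

The forecaster reasoned that the trifluoromethyl group on C3 would drain O1 of nucleophilic strength. Although an enol ester like this one is an activated ester, the forecaster mistakenly judged that C4 would be an ordinary ester carbon with no activation. It reasoned that a neutral transfer with no catalyst should therefore be a costly step. The forecaster reasoned that C4 would pass through a tetrahedral arrangement, so O1-C4 should change before O8-C4. It expected the path to run in two stages of addition and then departure. The forecaster judged that the two ends of the reaction would lie close in energy, so the transition state should be central.

For the numbers that now come, the setting, unless another is named: electronic energy, B3LYP-D3(BJ)/def2-SVP, the gas phase, with a barrier measured from the minimum at the reactant end of the path. By bond order is meant the Wiberg bond order in the IAO basis, by charge the IAO charge. The bonds to look at are O1-C4 and O8-C4. The point at 27% of the stretch of the path in which the bonds change has an electronic energy at B3LYP-D3(BJ)/def2-SVP in the gas phase of 6.0 kcal/mol above the minimum at the reactant end of the path, with 2.04 Å for O1-C4 (bond order 0.18), 1.52 Å for O8-C4 (0.74).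

Where does the transition state lie? The transition state lies at 50% of the stretch of the path in which the bonds change. The blind forecast that the transition state would be central holds: at the transition state the two forming and breaking bonds stand, on average, at 51% of their change in bond order; under 40% counts as early and over 60% as late, so it is central; the per cent of the stretch measures something else, the place on the way.

How high does the transition state stand? The calculation gives a 13.3 kcal/mol barrier in electronic energy above the minimum at the reactant end of the path at ωB97M-V/def2-TZVP//B3LYP-D3(BJ)/def2-SVP in the gas phase. Along the path itself the climb comes out as an 11.0 kcal/mol barrier in electronic energy above the minimum at the reactant end of the path at B3LYP-D3(BJ)/def2-SVP in the gas phase. The blind forecast of 30.0 kcal/mol for the barrier in electronic energy above the minimum at the reactant end of the path at B3LYP-D3(BJ)/def2-SVP in the gas phase came out 19.0 kcal/mol too high.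

Do O1-C4 and O8-C4 change together or one after the other? O1-C4 has made half of its change by 51% of the stretch of the path in which the bonds change, and O8-C4 has made half of its change by 46% of that stretch. On that sequence, the blind forecast that O1-C4 would change before O8-C4 along the path stays open: the calculation does not settle it. For the profile as a whole, the forecast that the path would run in two stages does not hold: the path has a single stage.

The atoms to look at once more are O1, C4 and O8. The point at 99% of the stretch of the path in which the bonds change has an electronic energy at B3LYP-D3(BJ)/def2-SVP in the gas phase of 3.1 kcal/mol above the minimum at the reactant end of the path, with 1.43 Å for O1-C4 (bond order 0.87), 2.38 Å for O8-C4 (0.06). The step carries a reaction energy that comes to 1.4 kcal/mol in electronic energy between the minima at the two ends of the path at B3LYP-D3(BJ)/def2-SVP in the gas phase.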